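`FC(F)(F)[C:6]#[N+:7][O-:9].C[C:8](C1CC1)=[S:2]>>C[C@@:8]1(C2CC2)[O:9][N:7]=[C:6](C(F)(F)F)[S:2]1`

`C=C[C:6]#[N+:7][O-:9].C[C:8](C1CC1)=[S:2]>>C=C[C:6]1=[N:7][O:9][C@@:8](C)(C2CC2)[S:2]1`

Each of the two reactions drawn here, read from left to right, is a 1,3-dipolar cycloaddition of a nitrile oxide to a thiocarbonyl group.

Both reactions share one partner, a thioketone in which C8 carries a methyl group and a cyclopropyl ring and is double-bonded to S2. The other partner in each is a nitrile oxide: C6 is triple-bonded to N7, which bears a positive formal charge, and N7 is singly bonded to O9, which bears a negative one. In the trifluoromethyl member and the vinyl member alike, two bonds form: C6-S2 joins the carbon end of the nitrile oxide to the sulfur, and O9-C8 joins its oxygen end to the thiocarbonyl carbon. As drawn, no bond breaks. S2-C8 drops to a single bond, and C6-N7 is drawn as a double bond in the product. The one group that differs stands directly on C6, an atom that gains a bond: a carbon with three fluorine atoms in the trifluoromethyl member, and a two-carbon unit with its own carbon-carbon double bond in the vinyl member. Each product is a neutral five-membered ring of S2, C6, N7, O9 and C8, with the methyl group and the cyclopropyl ring both on C8.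

A barrier means, for both members, the height above the separated molecules; two barriers that lie 1.0 kcal/mol or less apart count as too close to call; the geometries come from B3LYP-D3(BJ)/def2-SVP for both levels; the numbers compared are electronic energies in the gas phase.

At M06-2X/def2-TZVP one finds a barrier of 7.3 kcal/mol for the trifluoromethyl member and of 7.3 kcal/mol for the vinyl member: the two are the same to the tenth, too close to call.

At ωB97M-V/def2-TZVP, the trifluoromethyl member has a barrier of 6.1 kcal/mol and the vinyl member one of 4.6 kcal/mol; the vinyl member's is the lower by 1.5 kcal/mol.

Set against M06-2X/def2-TZVP, ωB97M-V/def2-TZVP moves the trifluoromethyl member's barrier by -1.2 kcal/mol and the vinyl member's by -2.7 kcal/mol; the gap between the two, counted as the vinyl member's barrier less the trifluoromethyl member's, changes from 0.0 kcal/mol to -1.5 kcal/mol, by 1.5 kcal/mol.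

Across 50 counted pairs of 46 reactions in this class, a gap moves by 0.3 kcal/mol in the median where a barrier moves by 2.2 kcal/mol (sizes alone), and by 0.7 kcal/mol or less in eight pairs of ten; the order that is called at M06-2X/def2-TZVP, in 31 pairs, stands at ωB97M-V/def2-TZVP in 31, is turned round in none and is too close to call in none; this pair is among those counted.

With a further pair of the class in view, take the gap at M06-2X/def2-TZVP as the estimate of the gap at ωB97M-V/def2-TZVP, usually to within 0.7 kcal/mol; against a gap's 0.3 kcal/mol, a barrier's own median move is 2.2 kcal/mol: twice as much or more; these numbers leave aside how near either level comes to the truth.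

This pair's gap moves by 1.5 kcal/mol, beyond the 0.7 kcal/mol that eight of ten keep; and an order that cannot be called at M06-2X/def2-TZVP is called at ωB97M-V/def2-TZVP: the lower barrier is the vinyl member's.

How often such an estimate holds was counted on some computed cases of the class; for further cases it may hold less often.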